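`CO/[C:3](=[N:7]\C)[N-:9][N+:6]#[C:2]c1cccc([N+](=O)[O-])c1`

Notes to self, read from the drawing outward.

The bond to make is C2-N7: `CO/[C:3](=[N:7]\C)[N-:9][N+:6]#[C:2]c1cccc([N+](=O)[O-])c1>>CO[c:3]1[n:7](C)[c:2](-c2cccc([N+](=O)[O-])c2)[n:6][n:9]1`. The step drawn here, read from left to right, is a ring closure of an N-imidoyl nitrile imine to a 4H-1,2,4-triazole.

As for bonds to break, the drawing shows none. Now the left-hand structure, atom by atom. C2 carries the nitrophenyl ring, with the nitro group meta to the point of attachment, and a triple bond joins C2 to N6. N6 has the formal plus charge. N9 has the formal minus charge and links N6 to C3. C3 holds the methoxy group and a double bond to N7, and N7 holds the methyl group. So the chain runs C2, N6, N9, C3, N7, and joining its two ends closes a ring.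

The right-hand structure has a five-membered ring. There C2-N6, C3-N7 and N9-C3 are all ring bonds, and the formal charges on N6 and N9 are gone. The methoxy, methyl and nitrophenyl groups stay on C3, N7 and C2 on both sides of the arrow.

What is open: the height of the climb, the place of the transition state on the path, and how far C2-N7 has come there.

The convention for these notes: the setting, unless another is named: electronic energy, B3LYP-D3(BJ)/def2-SVP, the gas phase, with a barrier measured from the minimum at the reactant end of the path. For bonds, the bond orders are of Wiberg's kind, in the IAO basis.

The pair to look at along the path is C2 and N7: once 2% of the stretch of the path in which the bonds change lies behind, the electronic energy at B3LYP-D3(BJ)/def2-SVP in the gas phase has come to 4.5 kcal/mol above the minimum at the reactant end of the path; C2-N7 measures 2.61 Å (bond order 0.10).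

How high is the barrier? The calculation has a barrier that comes to 4.9 kcal/mol above the minimum at the reactant end of the path, in electronic energy at B3LYP-D3(BJ)/def2-SVP in the gas phase. Beside it stands a barrier that comes to 4.3 kcal/mol above the minimum at the reactant end of the path, in electronic energy at ωB97M-V/def2-TZVP//B3LYP-D3(BJ)/def2-SVP in the gas phase.

Where does the transition state lie on the path? The transition state is reached at 15% of the stretch of the path in which the bonds change.

How far has the forming bond come at the transition state? Early or late is judged here by the bond order: the forming bond has come 11% of its way at the transition state (early under 40%, late over 60%), which makes it early; the place on the way, in per cent of the stretch, is a second measure.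

C2 and N7 are the two ends of the chain, with N6, N9 and C3 lying between them. The path has a single stage.

Where on the stretch does C2-N7 reach its midpoint? C2-N7 is half changed at 54% of the stretch of the path in which the bonds change.

Now C2-N7 once more: once 99% of the stretch of the path in which the bonds change lies behind, the electronic energy at B3LYP-D3(BJ)/def2-SVP in the gas phase has come to 38.9 kcal/mol below the minimum at the reactant end of the path; C2-N7 measures 1.48 Å (bond order 1.09).

The path goes on beyond the point at 99% of that stretch: the energy there is still 14.7 kcal/mol above the minimum at the product end of the path. The step as a whole has a reaction energy that comes to -53.6 kcal/mol between the minima at the two ends of the path, in electronic energy at B3LYP-D3(BJ)/def2-SVP in the gas phase. On the same geometries the more reliable ωB97M-V/def2-TZVP gives this step a reaction energy of -61.1 kcal/mol.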